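In `O=[C:7]=[CH2:5].N#C[C:6]#[CH:8]>>N#C[C:6]1=[CH:8][CH2:5][C:7]1=O`, a cyano group sits on C6, one hydrogen on C8, two hydrogens on C5 and an oxygen on C7. As drawn, from left to right, this step is a [2+2] cycloaddition of a ketene with an alkyne to a cyclobutenone. The ketene is a chain of three heavy atoms with C7 in the middle, doubly bonded to both C5 and the oxygen. The alkyne has C6 and C8 joined by a triple bond, and C8 is its terminal carbon. On the product side, C5-C8 is a new bond and C7-C6 is a new bond. No bond is gone outright: C5-C7 drops to a single bond, and C6-C8, triple in the alkyne, is double in the product. The product is a four-membered ring of carbon atoms. C6 and C7, the carbons bearing the cyano group and the oxygen, are neighbours in that ring, as are C5 and C8, the carbons bearing hydrogen. Electronic energies in the gas phase are used throughout; reaction energies are differences between the separate, relaxed molecules of the two sides; the two levels differ in how the energy is computed, not in the structures: the geometries are those of B3LYP-D3(BJ)/def2-SVP. This step's reaction energy reads -40.2 kcal/mol at B3LYP-D3(BJ)/def2-SVP and -33.8 kcal/mol at B3LYP-D3(BJ)/def2-TZVP: a shift of +6.4 kcal/mol. For this class (76 counted steps), shifts run from +5.9 kcal/mol to +8.0 kcal/mol in eight cases of ten, with a median of +7.1 kcal/mol; this step is among those counted and lies inside that span. For a further step of this class, its reaction energy at B3LYP-D3(BJ)/def2-SVP plus 7.1 kcal/mol stands for the one at B3LYP-D3(BJ)/def2-TZVP, usually to within 1.2 kcal/mol, as far as that span reaches from the median; the margin is on the shift between the two levels alone, not on how accurate either level is. Worked on this step, -40.2 kcal/mol plus 7.1 kcal/mol makes -33.1 kcal/mol; the value computed at B3LYP-D3(BJ)/def2-TZVP is -33.8 kcal/mol; the two values lie 0.7 kcal/mol apart, inside the margin.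

How often such an estimate holds was counted on some computed cases of the class; for further cases it may hold less often.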